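Start with the drawing, `O=[C:8]=[C:1](F)F.CC[C:7]#[C:3]C(=O)C(F)(F)F>>CC[C:7]1=[C:3](C(=O)C(F)(F)F)[C:1](F)(F)[C:8]1=O`, and with what sits on the reacting atoms. In the ketene, C1 carries two fluorines and is double-bonded to C8, and C8 carries the oxygen. In the alkyne, C7 carries an ethyl group. C3, its partner in the triple bond, carries a carbonyl group that in turn bears a trifluoromethyl group. As drawn, from left to right, this step is a [2+2] cycloaddition of a ketene with an alkyne to a cyclobutenone.

Reading the product atom by atom, two bonds form, C1-C3 and C8-C7. C1-C8 drops to a single bond, and C7-C3 is triple in the alkyne and double in the product. The four-membered ring of the product runs C1, C3, C7, C8. Its oxygen stays on C8 as a ring ketone, its fluorines stay on C1, and the ethyl group and the side-chain carbonyl group stay outside the ring on C7 and C3.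

A chemist planning around this step has three plain questions. How high is the barrier at the level that found the structures? How much energy separates the two sides? How far apart do the numbers lie when the energy is taken at other levels?

The saddle point and the minima on both sides were optimised at B3LYP-D3(BJ)/def2-SVP, and every other level here is a single point on those structures. What follows is electronic energy at B3LYP-D3(BJ)/def2-SVP in the gas phase, with each barrier counted from the separated molecules, wherever nothing else is named. For the climb, the calculation finds a 4.4 kcal/mol barrier in electronic energy above the separated molecules at B3LYP-D3(BJ)/def2-SVP in the gas phase. Across the whole step it has a -71.7 kcal/mol reaction energy in electronic energy between the separate, relaxed molecules of the two sides at B3LYP-D3(BJ)/def2-SVP in the gas phase.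

Take a change of basis set alone to begin with. The barrier here is a 2.1 kcal/mol barrier in electronic energy above the separated molecules at B3LYP-D3(BJ)/6-31G(d)//B3LYP-D3(BJ)/def2-SVP in the gas phase, and the two sides stand at a -73.8 kcal/mol reaction energy in electronic energy between the separate, relaxed molecules of the two sides at B3LYP-D3(BJ)/6-31G(d)//B3LYP-D3(BJ)/def2-SVP in the gas phase. In electronic energy in the gas phase, the change from B3LYP-D3(BJ)/def2-SVP to B3LYP-D3(BJ)/6-31G(d)//B3LYP-D3(BJ)/def2-SVP lowers the barrier, counted from the separated molecules, by 2.3 kcal/mol.

Now change the functional and the basis set at once. This gives a 9.0 kcal/mol barrier in electronic energy above the separated molecules at M06-2X/6-311+G(d,p)//B3LYP-D3(BJ)/def2-SVP in the gas phase, and for the two sides a -69.3 kcal/mol reaction energy in electronic energy between the separate, relaxed molecules of the two sides at M06-2X/6-311+G(d,p)//B3LYP-D3(BJ)/def2-SVP in the gas phase. In electronic energy in the gas phase, the change from B3LYP-D3(BJ)/def2-SVP to M06-2X/6-311+G(d,p)//B3LYP-D3(BJ)/def2-SVP raises the barrier, counted from the separated molecules, by 4.6 kcal/mol.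

The last level changes the functional and keeps the original basis set. Its barrier is a 9.1 kcal/mol barrier in electronic energy above the separated molecules at ωB97X-D/def2-SVP//B3LYP-D3(BJ)/def2-SVP in the gas phase, and its figure for the two sides is a -77.6 kcal/mol reaction energy in electronic energy between the separate, relaxed molecules of the two sides at ωB97X-D/def2-SVP//B3LYP-D3(BJ)/def2-SVP in the gas phase. In electronic energy in the gas phase, the change from B3LYP-D3(BJ)/def2-SVP to ωB97X-D/def2-SVP//B3LYP-D3(BJ)/def2-SVP raises the barrier, counted from the separated molecules, by 4.7 kcal/mol.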